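Notes to self on `C/[C:7]([C:2](=O)[C:6](N)=O)=[CH:9]/[CH3:1]>>C[C:7](=[C:2]=O)[CH:9]=[CH2:1].N[CH:6]=O`, forecast before numbers. On seeing the structures, the forecaster thought of a hydrogen handed from one carbon to another around a ring of six reacting atoms.

What the drawings say. The reactant is `C/C=C(/C)C(=O)C(N)=O`, with labels `C/[C:7]([C:2](=O)[C:6](N)=O)=[CH:9]/[CH3:1]`. C1 is a methyl carbon on the alkene carbon C9. C9 is double-bonded to C7, which carries a methyl group of its own and the ketone carbon C2. C2 is bonded to C6, the carbon of the primary amide group. The products are `[CH2:1]=[CH:9][C:7](C)=[C:2]=O` and `N[CH:6]=O`. Between the two sets of drawings, C1-H1 breaks, C2-C6 breaks and C6-H1 forms. The carbon chain rearranges its double bonds as well: C1-C9 rises to a double bond, C7-C9 drops to a single bond, and C2-C7 rises to a double bond. The ring of reacting atoms is H1, C1, C9, C7, C2 and C6.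

Now the forecaster's reasoning. On the barrier, the forecaster reasoned that C6 would have to accept a hydrogen while giving up its bond to C2. It thought that hydrogen transfers between two carbons are intrinsically costly. The forecaster expected some help from the allylic position of the hydrogen that leaves and from the conjugation that should develop in the carbon chain. It reasoned too that the bond between two neighbouring carbonyl carbons should be a relatively weak one. From these points the forecaster expected a high barrier.

On the geometry, the forecaster argued that the amide fragment would have to be substantially released before its carbon could accept the hydrogen. It therefore expected a strongly stretched C2-C6 at the saddle point. For the hydrogen, the forecaster pictured a place roughly in the middle between its two carbons or slightly beyond, and the guessed C1-H1 length should reflect that. The forecaster judged the products to be the energy-rich side, and it reasoned that the transition state should therefore be shifted toward them. Its call on the position was late.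

Bond orders (Wiberg, IAO basis) and IAO charges are ours, at B3LYP-D3(BJ)/def2-SVP on the geometries of the RGD1 data set. The saddle point and the energies are that set's own: electronic energies at B3LYP-D3/TZVP in the gas phase, each side as the set optimised it, each molecule on its own. The set assigned the saddle point to this reaction with a trained classifier, and it reports no path followed from it at a DFT level.

Geometry comes before energies. For the hydrogen's old bond, the optimised saddle point has C1-H1 at 1.41 Å at the transition state. On that length: the forecast of 1.40 Å for C1-H1 was 0.01 Å too short, which counts as a hit. The new bond to hydrogen shows up as C6-H1 at 1.38 Å, so H1 sits between its two carbons with a bond order of 0.42 for C1-H1 and a bond order of 0.46 for C6-H1. The carbon-carbon bond between the two carbonyl groups is the other one to check, and the structure has C2-C6 at 2.22 Å. The forecast of 2.30 Å for C2-C6 was 0.08 Å too long, which counts as a hit. Its bond order is worth writing down next to the hydrogen's: the bond order of C1-H1 at the transition state, 0.42, is larger than that of C2-C6, 0.27.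

The carbon chain at the same picture: the analysis assigns a bond order of 1.37 for C1-C9 at the transition state, a bond order of 1.42 for C7-C9 and a bond order of 1.31 for C2-C7.

Next, how far each bond has come, as a share of its own change between reactant and products. For the two bonds to hydrogen: C1-H1 has made 56% of its change in bond order, and C6-H1 has made 51% of its change in bond order. The calculation's own reading of this pair is that at the transition state, C1-H1 and C6-H1 are about equally far along. For the third bond: C2-C6 has made 70% of its change in bond order at the transition state. Averaged, the three forming and breaking bonds have made 59% of their change in bond order on average, and the six changing bonds give a synchronicity of 0.91 at the transition state. Where that places the saddle point: the blind forecast that the transition state would be late does not hold: the transition state is central.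

Energies to finish. The data set has a reaction energy that comes to 24.9 kcal/mol. For the back reaction it has a 38.5 kcal/mol reverse barrier above the separate products. In the forward direction the step has a barrier of 63.4 kcal/mol above the reactant. As for the height, the blind forecast of 70.0 kcal/mol for the barrier was 6.6 kcal/mol too high.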